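`c1cncc([C:9]2([N+:3](=[O:2])[O-:8])CCC[CH2:7]2)c1`

Start with C9 in the drawing. It is part of a five-membered carbon ring and carries two groups: a nitro group, bonded through N3, and a pyridine ring. The nitro group has two oxygens, O2 and O8, and O8 is the one drawn with the negative charge. Next to C9 in the ring stands C7, and C7 carries the hydrogen H7.

The reaction as drawn is `c1cncc([C:9]2([N+:3](=[O:2])[O-:8])CCC[CH2:7]2)c1>>[O:2]=[N:3][OH:8].c1cncc([C:9]2=[CH:7]CCC2)c1`.

Reading across, H7-C7 breaks, C9-N3 breaks and H7-O8 forms, so the hydrogen from the ring ends up on an oxygen of the departing group. C7-C9 rises to a double bond. The five-membered ring survives as a cyclopentene that still carries the pyridine ring.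

The step drawn here, read from left to right, is a five-centre loss of nitrous acid from a nitroalkane.

Anyone who finds a barrier for a step like this in a paper has a few plain questions. How high is the saddle point? How much does that figure depend on the level used? What does the whole step cost between the separate molecules?

The saddle point and the minima on both sides were optimised at B3LYP-D3(BJ)/def2-SVP in the gas phase, and each other level here is a single point on those geometries. Unless the sentence names something else, read every energy as electronic energy at B3LYP-D3(BJ)/def2-SVP in the gas phase and every barrier as measured from the reactant at its lowest located minimum.

The first single point leaves out the dispersion term. At B3LYP-D3(BJ)/def2-SVP, in electronic energy, the D3(BJ) dispersion term moves the barrier, counted from the reactant at its lowest located minimum, by 0.6 kcal/mol: the two values count as about the same.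

The second single point comes next. From B3LYP-D3(BJ)/def2-SVP to M06-2X/6-311+G(d,p)//B3LYP-D3(BJ)/def2-SVP the barrier, counted from the reactant at its lowest located minimum, rises by 5.6 kcal/mol; both barriers are in electronic energy in the gas phase.

Now the barriers themselves. The level of the geometries gives a barrier that comes to 36.8 kcal/mol in electronic energy above the reactant at its lowest located minimum at B3LYP-D3(BJ)/def2-SVP in the gas phase. The first single point has a barrier that comes to 36.2 kcal/mol in electronic energy above the reactant at its lowest located minimum at B3LYP/def2-SVP//B3LYP-D3(BJ)/def2-SVP in the gas phase. The second single point yields a barrier that comes to 42.4 kcal/mol in electronic energy above the reactant at its lowest located minimum at M06-2X/6-311+G(d,p)//B3LYP-D3(BJ)/def2-SVP in the gas phase.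

That leaves the cost of the whole step, with nitrous acid and the cyclopentene apart from each other. The level of the geometries gives a reaction energy of 20.5 kcal/mol in electronic energy between the separate, relaxed molecules of the two sides at B3LYP-D3(BJ)/def2-SVP in the gas phase. The first single point has a reaction energy of 13.8 kcal/mol in electronic energy between the separate, relaxed molecules of the two sides at B3LYP/def2-SVP//B3LYP-D3(BJ)/def2-SVP in the gas phase. The second single point yields a reaction energy of 18.2 kcal/mol in electronic energy between the separate, relaxed molecules of the two sides at M06-2X/6-311+G(d,p)//B3LYP-D3(BJ)/def2-SVP in the gas phase.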